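`Br[c:4]1o[cH:1][cH:3][cH:8]1.COC(=O)[C:9](Br)=[CH2:2]`

Let us draw the ring of atoms in which the bonds change: C4, C8, C3 and C1 from the furan, C9 and C2 from the acrylate, six atoms closed into a loop at the saddle point. The furan is `Br[c:4]1o[cH:1][cH:3][cH:8]1`, with a bromine on C4 and the ring oxygen joining C4 to C1. The alkene is `COC(=O)[C:9](Br)=[CH2:2]`, where C9 carries both a bromine and the methyl ester group, and C2 is the methylene end.

What has to happen is plain from the drawing. C4-C2 forms and C1-C9 forms. C4-C8 drops to a single bond, C3-C1 drops to a single bond, and so does C2-C9. C8-C3 rises to a double bond. What we get is `COC(=O)[C@:9]1(Br)[C@H:1]2O[C@:4](Br)([CH:8]=[CH:3]2)[CH2:2]1`, a bicycle with the oxygen as bridge between C1 and C4, and with bromine on the bridgehead C4 and on C9. The transition state located in the calculation is the endo one, with the ester s-cis.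

Now to the energies, and here we must fix our terms: energies are given in electronic energy at B3LYP-D3(BJ)/def2-SVP in the gas phase, unless something else is named, and a barrier is counted from the separated molecules. The saddle point and the minima on both sides were optimised at that level, and every other level we write on the board is a single point on those structures.

How high is the barrier at the geometry's own level? We write down a barrier in electronic energy above the separated molecules at B3LYP-D3(BJ)/def2-SVP in the gas phase that comes to 13.5 kcal/mol. Beside it goes a reaction energy in electronic energy between the separate, relaxed molecules of the two sides at B3LYP-D3(BJ)/def2-SVP in the gas phase that comes to -13.6 kcal/mol.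

What does the same calculation say once the dispersion term is taken away? Then we have a barrier in electronic energy above the separated molecules at B3LYP/def2-SVP//B3LYP-D3(BJ)/def2-SVP in the gas phase that comes to 24.1 kcal/mol. Put as a difference, at B3LYP-D3(BJ)/def2-SVP, in electronic energy, the D3(BJ) dispersion term lowers the barrier, counted from the separated molecules, by 10.6 kcal/mol. The product side comes with a reaction energy in electronic energy between the separate, relaxed molecules of the two sides at B3LYP/def2-SVP//B3LYP-D3(BJ)/def2-SVP in the gas phase that comes to -3.1 kcal/mol.

Next on the board is the second level that carries the same dispersion term. What does it make of this saddle point? It returns a barrier in electronic energy above the separated molecules at PBE0-D3(BJ)/def2-TZVP//B3LYP-D3(BJ)/def2-SVP in the gas phase that comes to 13.5 kcal/mol. For the comparison, set against B3LYP-D3(BJ)/def2-SVP, PBE0-D3(BJ)/def2-TZVP//B3LYP-D3(BJ)/def2-SVP moves the barrier, counted from the separated molecules, by 0.0 kcal/mol, which counts as about the same, both in electronic energy in the gas phase. Its value for the product is a reaction energy in electronic energy between the separate, relaxed molecules of the two sides at PBE0-D3(BJ)/def2-TZVP//B3LYP-D3(BJ)/def2-SVP in the gas phase that comes to -18.4 kcal/mol.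

One level remains. How high does it place the same saddle point? Here we find a barrier in electronic energy above the separated molecules at ωB97X-D/def2-TZVP//B3LYP-D3(BJ)/def2-SVP in the gas phase that comes to 20.7 kcal/mol. For the product we note a reaction energy in electronic energy between the separate, relaxed molecules of the two sides at ωB97X-D/def2-TZVP//B3LYP-D3(BJ)/def2-SVP in the gas phase that comes to -13.8 kcal/mol. As for the barrier's shift, set against B3LYP-D3(BJ)/def2-SVP, ωB97X-D/def2-TZVP//B3LYP-D3(BJ)/def2-SVP raises the barrier, counted from the separated molecules, by 7.2 kcal/mol, both in electronic energy in the gas phase.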